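Which bonds change, and between which atoms, in the reaction `CC(C)O[C:3](=[O:1])[CH:2]=[C:4]=[O:8].FC(F)(F)[C:9]#[CH:7]>>CC(C)O[c:3]1[o:1][c:9](C(F)(F)F)[cH:7][c:4](=[O:8])[cH:2]1`? The step drawn here, read from left to right, is a [4+2] cycloaddition of an alpha-oxoketene with an alkyne to a 4H-pyran-4-one.

Two bonds have to be made, O1-C9 and C4-C7, and the drawing shows none that has to be broken outright; the remaining changes are changes of bond order.

One partner, `CC(C)O[C:3](=[O:1])[CH:2]=[C:4]=[O:8]`, is the alpha-oxoketene. Its reacting chain runs through O1, C3, C2, C4 and O8. C3 is the carbonyl carbon of an isopropyl ester group: it bears the isopropoxy oxygen as well as the doubly bonded O1. C2 bears one hydrogen and links C3 to C4. C4 is the ketene carbon, doubly bonded to both C2 and O8. The other partner, `FC(F)(F)[C:9]#[CH:7]`, is a terminal alkyne: C9 and C7 share the triple bond, C9 bears the trifluoromethyl group and C7 bears a hydrogen.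

The atoms O1, C3, C2 and C4 form the four-atom component, and C9 and C7 the two-atom component. O1 bonds to C9, the alkyne carbon that bears the trifluoromethyl group, and C4 bonds to C7, the alkyne carbon that bears the hydrogen. Within the alpha-oxoketene, O1-C3 drops to a single bond, C3-C2 rises to a double bond and C2-C4 drops to a single bond. Within the alkyne, C9-C7 drops to a double bond.

The product `CC(C)O[c:3]1[cH:2][c:4](=[O:8])[cH:7][c:9](C(F)(F)F)[o:1]1` has a new six-membered ring of O1, C3, C2, C4, C7 and C9, with the isopropoxy oxygen on C3, O8 as the carbonyl oxygen on C4 and the trifluoromethyl group on C9.

In this class two molecules meet at the saddle point; level, geometries and harmonic frequencies: B3LYP-D3(BJ)/def2-SVP, gas phase; both barriers count from the separated molecules. The energy that vibrations keep at absolute zero, the zero-point energy, differs between starting point and saddle point: that difference is added. The barrier goes from 16.7 kcal/mol in electronic energy to 17.3 kcal/mol with zero-point energy: by +0.6 kcal/mol. 239 reactions counted for the class: a median correction of +1.0 kcal/mol, four in five between +0.7 kcal/mol and +1.3 kcal/mol. What to try on a further reaction of the class: add 1.0 kcal/mol, allow a margin of 0.3 kcal/mol; at least four cases in five stayed inside that. 16.7 kcal/mol plus 1.0 kcal/mol makes 17.7 kcal/mol; computed: 17.3 kcal/mol; the gap, 0.4 kcal/mol, lies outside the margin.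

How often such an estimate holds was counted on some computed cases of the class; for further cases it may hold less often.

On the same geometries the more reliable ωB97M-V/def2-TZVP gives this step an electronic barrier of 25.0 kcal/mol.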